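Question: for the loss of hydrogen peroxide from `COC(C)(C)OO`, how long are the changing bonds at the saddle point, how far have they come, and how high is the barrier?

The forecaster could see the drawn structures, the list of bonds that change, and the method to be used. It could see no energy, no length and no bond order. The labelled reaction is `C[C:6](C)(O[CH3:4])[O:8]O>>C[C:6]1(C)O[CH2:4]1.O[OH:8]`. In the reactant `C[C:6](C)(O[CH3:4])[O:8]O`, C6 carries two methyl groups, the ether oxygen and O8 of the hydroperoxy group, and C4 is the methoxy carbon that bears H4. In the products `C[C:6]1(C)[CH2:4]O1` and `O[OH:8]`, C4 and C6 sit with the ether oxygen in a three-membered ring, and the former H4 is bonded to O8. Two bonds form, C6-C4 and O8-H4. Two bonds break, C4-H4 and C6-O8.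

From the structures alone, the forecaster reasoned that the departure of O8 from C6 would be the easiest part of the change. It thought that the ether oxygen and the two methyl groups should stabilise positive charge on C6. The forecaster concluded that C6-O8 should be largely broken at the transition state and therefore long. The departing O8 was expected to act as a base toward H4. The forecaster pictured the closure of C4 onto C6 as the part that would have changed least. It reasoned that C6-C4 should stand only slightly inside its separation in the reactant. On the barrier, the forecaster argued that charge separation without a surrounding medium should be costly, and that the cleavage of a strong bond from carbon to hydrogen would add to the cost, though it mistook that bond, which is α to the ether oxygen, for an unactivated one. On position, the forecaster judged that a largely broken leaving-group bond and an advanced hydrogen transfer should mean a late transition state. It thought that the expected energy cost of making a small ring from the ketal should point the same way.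

The RGD1 data set reports no path followed from this saddle point at a DFT level; it assigned the saddle point to this reaction with a trained classifier. The saddle point and the energies are the set's: electronic energies at B3LYP-D3/TZVP in the gas phase, each side as the set optimised it, each molecule on its own. Ours, at B3LYP-D3(BJ)/def2-SVP on the set's geometries, are the bond orders (Wiberg, IAO basis) and the IAO charges.

The reacting atoms form a ring of four atoms at the transition state. The ring-closing bond is taken up at the head of the answer: the optimised saddle point has C6-C4 at 2.02 Å at the transition state. On that distance: the forecast of 2.25 Å for C6-C4 was 0.23 Å too long. The leaving-group bond comes next, and the same geometry shows C6-O8 at 2.75 Å. The forecast of 2.40 Å for C6-O8 was 0.35 Å too short. The hydrogen H4 sits between its two partners, with C4-H4 at 1.27 Å and O8-H4 at 1.38 Å.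

The bond orders tell how much of each bond is present in this one picture. For the two breaking bonds, the bond order of C4-H4 at the transition state, 0.58, is larger than that of C6-O8, 0.15. For the two forming bonds, the bond order of C6-C4 at the transition state, 0.25, and that of O8-H4, 0.30, are about the same. Expressed as shares of the change between reactant and products, C6-O8 has made 83% of its change in bond order at the transition state, and C6-C4 has made 25% of its change in bond order. For the hydrogen transfer, C4-H4 has made 38% of its change in bond order, and O8-H4 has made 34% of its change in bond order. Over all of them, the four forming and breaking bonds have made 45% of their change in bond order on average. As to where the saddle point stands between the two sides, the blind forecast that the transition state would be late does not hold: the saddle point is central.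

The energies close the answer. The products lie at a reaction energy of 27.1 kcal/mol. The back reaction faces a reverse barrier of 54.4 kcal/mol above the separate products. In the forward direction the calculation finds an 81.5 kcal/mol barrier above the reactant. Regarding this height, the blind forecast of 77.0 kcal/mol for the barrier was 4.5 kcal/mol too low.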